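`C=[C:8]([O:1]N)[NH:6][CH2:3]C`

The ring of atoms in which the bonds change is the one that the reacting atoms form at the saddle point, four atoms in all, C3, O1, C8 and N6, in the step `C=[C:8]([O:1]N)[NH:6][CH2:3]C>>C[CH2:3][O:1]N.C=[C:8]=[NH:6]`. In this step, as in every member of its class, a carbon-oxygen bond forms, a carbon-nitrogen bond breaks, a carbon-oxygen bond breaks and a carbon-nitrogen single bond becomes a double bond; the members are steps that start from one molecule, all from two public data sets and recomputed here. Of a structure only the changing bonds, and which of them have an atom in common, decide on membership; 10 non-hydrogen atoms is the largest member's size. The reactant, `C=[C:8]([NH:6][CH2:3]C)[O:1]N`, is a single open chain with no ring as drawn. Its centre is C8, a carbon with three neighbours: a methylene end joined by a double bond, and O1 and N6, each joined by a single bond. O1 has two neighbours, C8 and the nitrogen of a terminal amino group. N6 bears one hydrogen and has two carbon neighbours, C8 and C3. C3 is a methylene carbon carrying a terminal methyl group, and the two carbons make up the ethyl group on N6. C3-O1 forms, the one new single bond of the step. C3-N6 breaks and C8-O1 breaks, so two bonds are lost. N6-C8 rises to a double bond. The one reactant gives two products: `C[CH2:3][O:1]N`, in which O1 now bears the ethyl group beside its amino group, and `C=[C:8]=[NH:6]`, in which C8 bears two double bonds, one to the methylene end and one to N6. In this class one molecule passes through the saddle point; its barriers here are measured from the minimum at the reactant end of the path, at B3LYP-D3(BJ)/def2-SVP, on that level's own geometries and harmonic frequencies, the gas ideal at 1 atm, 298.15 K. The Gibbs free energy of activation is the electronic barrier plus the changes in zero-point energy and thermal enthalpy, plus the entropy term, which is minus the temperature times the change in entropy. This step's barrier goes from 83.4 kcal/mol in electronic energy to 79.7 kcal/mol in free energy: by -3.7 kcal/mol. -0.1 kcal/mol is the entropy term by itself: translation and nearly all rotation of the single molecule carry through to the saddle point unchanged. 134 steps of the class are counted: their median correction is -2.9 kcal/mol, and four of five run from -4.4 kcal/mol to -1.5 kcal/mol; this step's correction lies inside that range. An estimate for a further step of the class: its electronic barrier with 2.9 kcal/mol taken off, give or take 1.5 kcal/mol; at least four counted steps in five bear that out. What the median correction gives here, 80.5 kcal/mol, misses the computed 79.7 kcal/mol by 0.8 kcal/mol: inside the margin.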